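Two bonds have to break in `C[C@H:1]1[CH:9]=[C:2](c2ccccc2F)[CH2:7][S:8]1(=O)=O>>C/[CH:1]=[CH:9]/[C:2](c1ccccc1F)=[CH2:7].O=[S:8]=O`, C1-S8 and C7-S8, and no two atoms that start out unbonded have to be joined.

The step drawn here, read from left to right, is a cheletropic loss of sulfur dioxide from a 3-sulfolene to a diene.

The reactant is a five-membered ring of four carbons and one sulfur. The sulfur, S8, is a sulfone centre with two oxygens doubly bonded to it, and it is tied into the ring by C1 on one side and C7 on the other. C1 carries a methyl group and one hydrogen, and it is drawn as a defined stereocentre. C7 is a methylene group. The ring double bond runs between C9, which carries one hydrogen, and C2, which carries a phenyl ring with a fluorine ortho to the point of attachment.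

The product side has two separate molecules. One is sulfur dioxide, S8 with its two oxygens and no carbon attached. The other is an open-chain diene whose carbons run C1, C9, C2, C7, with the methyl group on C1. C1-C9 rises to a double bond, drawn trans, with the methyl group and C2 on opposite sides. With that double bond, C1 is no longer a stereocentre. C2-C7 rises to a double bond, and C7 becomes a methylene end. C9-C2 drops to a single bond, linking the two double bonds of the diene.

One set of geometries, optimised at B3LYP-D3(BJ)/def2-SVP, serves both levels; each reaction energy is taken between the separate, relaxed molecules of the two sides; electronic energies in the gas phase are used throughout.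

The reaction energy of this step is 18.0 kcal/mol at M06-2X/def2-TZVP, 18.3 kcal/mol at ωB97M-V/def2-TZVP; the shift is +0.3 kcal/mol.

For this class (493 counted steps), shifts run from +0.4 kcal/mol to +1.5 kcal/mol in eight cases of ten, with a median of +0.8 kcal/mol; among those counted, this step lies under that span.

With a further step of this class in hand, the estimate of the reaction energy at ωB97M-V/def2-TZVP is the value at M06-2X/def2-TZVP plus 0.8 kcal/mol; the margin is 0.7 kcal/mol, as far as that span reaches from the median; what the margin covers is the shift's spread among the counted steps, not the error of either level.

For this step the rule yields 18.0 kcal/mol plus 0.8 kcal/mol, that is 18.8 kcal/mol, where ωB97M-V/def2-TZVP gives 18.3 kcal/mol, 0.5 kcal/mol away, inside the margin; since the margin is the span's longer side, a step beyond the end nearer the median can still lie inside it.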